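The bonds to name in `CS[C@H]1C[C@H:1]2[N:2]=[N:6][C@:8]1(C)[N:9]=[N:3]2>>CS[C@H]1C[CH:1]=[N:2][N:6]=[C:8]1C.[N:3]#[N:9]` are C8-N9, N3-C1, C8-N6, N9-N3, C1-N2 and N2-N6. Of these, C8-N9 and N3-C1 break. No bond forms between atoms that stand apart in the reactant; C8-N6, N9-N3, C1-N2 and N2-N6 stay in place and change their order.

What does the reactant look like? C1 and C8 are bridgehead carbons, and three bridges of two atoms each run between them: N2 and N6 joined by a double bond, N3 and N9 joined by a double bond, and a carbon bridge made of a methylene group and the carbon that bears the methylthio group. The methylene group is attached to C1 and the sulfur-bearing carbon to C8. C1 carries a hydrogen and C8 carries a methyl group. Any two bridges and the bridgeheads make a six-membered ring, so the drawing holds three such rings.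

Which bridge leaves? N3 and N9 are held to the skeleton by C8-N9 and N3-C1 alone. With these two bonds broken, the bridge departs as `[N:3]#[N:9]`, and N9-N3 rises to a triple bond.

What remains? The atoms C1, N2, N6 and C8 and the carbon bridge form the six-membered ring of `CS[C@H]1C[CH:1]=[N:2][N:6]=[C:8]1C`. C1-N2 rises to a double bond, C8-N6 rises to a double bond, and N2-N6 drops to a single bond. Along that stretch of the ring the bonds run double, single, double. C1 keeps its hydrogen, C8 keeps its methyl group, and the sulfur-bearing carbon keeps all its bonds and its drawn configuration. C1 and C8 are stereocentres as drawn in the reactant; in the product each is a doubly bonded ring carbon.

How high is the pass between these two structures, and how far does its height differ from one calculation to the next?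

No structure was relaxed in a solvent: each number there rests on single points at the gas-phase geometries and is set against the gas phase; energies are electronic, at B3LYP-D3(BJ)/def2-SVP, the barrier counted from the minimum at the reactant end of the path; 0.5 kcal/mol or less counts as about the same. The calculation finds a barrier of 8.5 kcal/mol in the gas phase for this step.

In the conductor-like model acetonitrile raises the barrier by 0.1 kcal/mol and toluene raises it by 0.1 kcal/mol: both count as about the same as in the gas phase. In SMD acetonitrile raises the barrier by 0.5 kcal/mol and toluene raises it by 0.4 kcal/mol: both count as about the same as in the gas phase. For each solvent the two continuum models, the conductor-like one and SMD, give barriers within 0.5 kcal/mol of each other.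

Charges are IAO charges. The labelled atoms are the bridgehead carbons C1 and C8 and the nitrogens N2, N3, N6 and N9, and at them C8-N9 and N3-C1 break while C8-N6, N9-N3, C1-N2 and N2-N6 change their order. At the transition state the labelled atoms bear about as much charge, signs aside, as at the reactant end of the path. Take 100 steps computed alike whose labelled atoms bear about as much charge, signs aside, at the transition state: acetonitrile in the conductor-like model lowers the barrier in 48 of them, leaves it about the same in 35 and raises it in 17; this step is among the 35 with about the same barrier; in SMD acetonitrile leaves this step's barrier about the same.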